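Start with what sits on the reacting atoms as drawn. In the ketene `O=[C:3]=[CH:4]Cl`, C4 carries a chlorine and one hydrogen and is double-bonded to C3, and C3 carries nothing but its doubly bonded oxygen. In the aldehyde `O=[N+]([O-])c1cccc([CH:2]=[O:7])c1`, C2 carries one hydrogen and an aromatic ring and is double-bonded to O7. That ring is a benzene ring with a nitro group meta to C2: one ring carbon lies between the carbon bearing C2 and the carbon bearing the nitro group.

The two molecules join as `O=[C:3]=[CH:4]Cl.O=[N+]([O-])c1cccc([CH:2]=[O:7])c1>>O=[N+]([O-])c1cccc([C@@H:2]2[C@@H:4](Cl)[C:3](=O)[O:7]2)c1`. C4-C2 forms, tying the chlorine-bearing carbon of the ketene to the aldehyde carbon, and C3-O7 forms, tying the central carbon of the ketene to the aldehyde oxygen. In the same step, C4-C3 drops to a single bond and C2-O7 drops to a single bond.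

The product is `O=[N+]([O-])c1cccc([C@@H:2]2[C@@H:4](Cl)[C:3](=O)[O:7]2)c1`. It is a cyclic ester with a four-membered ring of three carbons and one oxygen. Going round that ring, the atoms run C2, C4, C3, O7 and back to C2. The chlorine stays on C4, which keeps its hydrogen and now sits between C2 and C3. The aromatic ring, with its nitro group, stays on C2, which keeps its hydrogen too and has O7 as its other ring neighbour. C3 is the carbonyl carbon of the ester, with its original oxygen still double-bonded and outside the ring, and O7 is the ring oxygen. Both C2 and C4 are drawn with a defined configuration.

This reaction's class has a card, which rests on 40 reactions of our own computing; each is, as drawn, a [2+2] cycloaddition of a ketene with a carbonyl compound to a beta-lactone, and has a path that joins its two ends; all of them pair a monosubstituted ketene with an aromatic aldehyde; of this reaction the same holds, and the card was counted without it. Energies are electronic energies at ωB97M-V/def2-TZVP//B3LYP-D3(BJ)/def2-SVP in the gas phase; a barrier counts from the separated molecules. Eight of ten barriers of the card lie between 12.4 kcal/mol and 24.0 kcal/mol; the median, 19.0 kcal/mol, is the estimate for this reaction. Tried on its own members, each left out in turn, the median of the others misses the calculated barrier by 3.7 kcal/mol on the mean; 30% of these estimates lie within two kcal/mol. This reaction's barrier from the calculation itself is 17.0 kcal/mol. This barrier lies inside the span in which eight of ten of the card's barriers lie. The estimate came out 2.0 kcal/mol too high, a miss smaller than the card's mean error of 3.7 kcal/mol. At the saddle point, C4-C2: between 2.45 Å and 2.60 Å in eight of ten of the card's reactions, 2.54 Å in their median, which is the estimate, 2.57 Å in the calculation, 0.03 Å apart; C3-O7: between 1.62 Å and 1.78 Å in eight of ten of the card's reactions, 1.70 Å in their median, which is the estimate, 1.66 Å in the calculation, 0.04 Å apart. Of the two forming bonds, estimate and calculation have the same one as the longer: C4-C2. Judged by how far the bond changes have come, the transition state is early.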